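Exam question: along the path of the step drawn below, where does the transition state lie, how high does it stand, and do the two new bonds form together or one after the other?

The step as drawn is `C/[N:8]=[N+:2](\C)[N-:5]c1ccccc1Cl.C[C:1]#[CH:6]>>C[N:8]1[N:2](C)[N:5](c2ccccc2Cl)[CH:6]=[C:1]1C`. At the reactant end of the path the bonds are those on the left of that scheme. The nitrogen chain runs N8, N2, N5. N8 carries a methyl group and is drawn with a double bond to N2. N2 carries the second methyl group and the formal positive charge. N5 carries the formal negative charge and a chlorophenyl group, with the chlorine on the ring carbon next to the one bonded to N5. In the other molecule a triple bond joins C1 and C6; C1 carries a methyl group and C6 a hydrogen.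

The step drawn here, read from left to right, is a 1,3-dipolar cycloaddition of an azimine to an alkyne.

Two bonds form, N8-C1 and N5-C6. The ends of the chain thereby meet the alkyne carbons: N8 goes to the carbon with the methyl group, N5 to the carbon with the hydrogen. A ring of five atoms closes, with the members N8, N2, N5, C6 and C1 in that sequence. On the right of the scheme N8-N2 drops to a single bond, and C1-C6 is drawn as a double bond.

For the numbers below, what follows is electronic energy at B3LYP-D3(BJ)/def2-SVP in the gas phase wherever nothing else is named, with each barrier counted from the complex of the two partners. Bond orders are Wiberg bond orders in the IAO basis.

Start with the distances of the two new bonds, N8-C1 and N5-C6: at 24% of the stretch of the path in which the bonds change the electronic energy at B3LYP-D3(BJ)/def2-SVP in the gas phase is 16.7 kcal/mol above the complex of the two partners, with N8-C1 at 2.30 Å (bond order 0.18), N5-C6 at 2.35 Å (0.16).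

Where does the transition state lie? The transition state comes at 41% of the stretch of the path in which the bonds change. Judged by how far the bond changes have come, the transition state is early.

How high does it stand? In the calculation the climb comes out as a barrier of 19.9 kcal/mol in electronic energy above the complex of the two partners at B3LYP-D3(BJ)/def2-SVP in the gas phase. Beside it the calculation has a barrier of 21.8 kcal/mol in electronic energy above the complex of the two partners at ωB97M-V/def2-TZVP//B3LYP-D3(BJ)/def2-SVP in the gas phase.

Of the two new bonds, which has come further at that point? N8-C1 and N5-C6 are about equally far along at the transition state. The path runs in one stage.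

Do N8-C1 and N5-C6 change together or one after the other? Along the path N8-C1 and N5-C6 change together.

The distances N8-C1 and N5-C6 are the ones to read once more: at 50% of the stretch of the path in which the bonds change the electronic energy at B3LYP-D3(BJ)/def2-SVP in the gas phase is 18.7 kcal/mol above the complex of the two partners, with N8-C1 at 2.01 Å (bond order 0.49), N5-C6 at 2.07 Å (0.44). The point at 50% of that stretch is not the path's end: its energy stands 60.2 kcal/mol above the minimum at the product end of the path. The step as a whole has a reaction energy in electronic energy between the minima at the two ends of the path at B3LYP-D3(BJ)/def2-SVP in the gas phase that comes to -41.5 kcal/mol.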